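The starting molecule is an open chain: a methoxy group on an imine carbon, the imine nitrogen, one methylene, then an aldehyde. The product is a bicycle in which a three-membered ring with nitrogen shares an edge with a four-membered ring that holds oxygen and nitrogen.

`CO/[CH:9]=[N:6]\C[CH:1]=[O:2]>>CO[CH:9]1[O:2][CH:1]2C[N:6]21`

The bonds C1-N6 and C9-O2 form, and both double bonds of the chain are drawn single in the product.

The IAO charges on the labelled atoms, at B3LYP-D3(BJ)/def2-SVP, in e, each at the reactant end of the path, at the transition state and at the product end: C1 0.27, 0.24, 0.18; O2 -0.37, -0.30, -0.41; C9 0.22, 0.36, 0.38; N6 -0.32, -0.52, -0.37.

N6 is the imine nitrogen, joined to the methylene on one side and to the methoxy-bearing carbon on the other; in the calculation N6 is more negative at the transition state than at either end of the path: by 0.20 e than at the reactant end, by 0.15 e than at the product end. C9 is that methoxy-bearing carbon, double-bonded to nitrogen in the open chain and carrying two oxygens and the nitrogen in the bicycle, and among the labelled atoms C9 has become more positive by 0.14 e on the way to the transition state, more than any other.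

Once more in the order reactant end of the path, transition state, product end, the bonds that change have these Wiberg orders (IAO basis, at B3LYP-D3(BJ)/def2-SVP): C1-N6 0.01, 0.40, 0.94; C9-O2 0.01, 0.72, 0.94; C1-O2 1.94, 1.36, 0.95; C9-N6 1.85, 1.14, 0.93.

C9-O2 joins the aldehyde oxygen to the imine carbon, while C1-N6 joins the aldehyde carbon to the nitrogen; among the bonds that form or break the one furthest along at the transition state is C9-O2, which forms, at 76% of its change in bond order; the one least far along is C1-N6, which forms, at 42%.

The transition state has a single imaginary frequency of 647i cm-1; of the stretching of the two forming bonds in that mode C9-O2 makes up the largest share, 60%.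

Added up over the changing bonds that end at one atom, the Wiberg orders at the reactant end of the path, at the transition state and at the product end come to: N6 (C1-N6 and C9-N6): 1.86, 1.54, 1.87, lowest at the transition state; C9 (C9-O2 and C9-N6): 1.86, 1.86, 1.87, the same within 0.10 at all three.

Lowest at the transition state, by 0.10 or more against both ends, in 95, neither lowest nor highest by that much in 5, highest in 0: that is how the sum of the orders of an atom's changing bonds stands in every 100 labelled atoms, in the steps computed for this set as this one was, that have two or more such bonds and are more negative at the transition state than at either end of the path; N6 is among the 95 with the lowest sum at the transition state.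

For this closure of the chain through its aldehyde and imine groups the computed path has a 65.0 kcal/mol barrier in electronic energy above the minimum at the reactant end of the path at ωB97M-V/def2-TZVP//B3LYP-D3(BJ)/def2-SVP in the gas phase.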